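A: We begin at the reactant end of the path, with the step as drawn: `O=[N+]([O-])c1ccc(/[CH:5]=[CH:6]/[CH2:4][O:9][C:1](C(F)(F)F)=[NH:3])cc1>>O=[N+]([O-])c1ccc([C@H:5]([NH:3][C:1](C(F)(F)F)=[O:9])[CH:6]=[CH2:4])cc1`.

B: Walk me through the left side.

A: C1 carries the trifluoromethyl group, is double-bonded to N3 and single-bonded to O9. O9 is joined to C4, a methylene carbon, and C4 is joined to C6. C6 is double-bonded to C5, drawn trans, and C5 carries the benzene ring with the nitro group.

B: And the right side?

A: N3 sits on C5, a stereocentre as drawn, which still carries the benzene ring. C1 carries N3, the trifluoromethyl group and, by a double bond, O9. C6 and C4 make a vinyl group on C5.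

B: Which bonds does the drawing ask for?

A: N3-C5 forms and O9-C4 breaks. C1-O9 rises to a double bond and N3-C1 drops to a single bond. C4-C6 rises to a double bond and C6-C5 drops to a single bond.

B: What do we call this step?

A: As drawn, from left to right, this step is a [3,3]-sigmatropic rearrangement of an allylic imidate to an amide (the Overman type).

B: The reacting atoms are N3, C1, O9, C4, C6 and C5.

A: At the transition state they form a ring of six atoms, in a chair.

B: We will want energies and bond orders along the path. On what terms?

A: The level is B3LYP-D3(BJ)/def2-SVP in the gas phase, the energies are given in electronic energy and a barrier is counted from the minimum at the reactant end of the path, unless something else is named. As for the bonds, the charges are IAO charges and the bond orders are of Wiberg's kind, in the IAO basis.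

B: Where do N3-C5 and O9-C4 stand on the climb?

A: At 26% of the stretch of the path in which the bonds change, the electronic energy at B3LYP-D3(BJ)/def2-SVP in the gas phase is 29.0 kcal/mol above the minimum at the reactant end of the path, with N3-C5 at 2.40 Å (bond order 0.12), O9-C4 at 1.85 Å (0.55).

B: Do these two bonds change together or one after the other?

A: Along the path O9-C4 changes before N3-C5.

B: Where does the transition state lie?

A: The transition state is reached at 45% of the stretch of the path in which the bonds change.

B: How high is it?

A: The calculation finds a 32.2 kcal/mol barrier at B3LYP-D3(BJ)/def2-SVP in the gas phase, in electronic energy, above the minimum at the reactant end of the path. Beside it stands a 36.9 kcal/mol barrier at ωB97M-V/def2-TZVP//B3LYP-D3(BJ)/def2-SVP in the gas phase, in electronic energy, above the minimum at the reactant end of the path.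

B: Back to N3-C5 and O9-C4. Where do they stand further along?

A: At 49% of the stretch of the path in which the bonds change, the electronic energy at B3LYP-D3(BJ)/def2-SVP in the gas phase is 32.2 kcal/mol above the minimum at the reactant end of the path, with N3-C5 at 2.19 Å (bond order 0.33), O9-C4 at 2.11 Å (0.26). From the point at 49% of that stretch the energy has 43.5 kcal/mol yet to fall to the minimum at the product end of the path. For the step as drawn the calculation has a -11.3 kcal/mol reaction energy at B3LYP-D3(BJ)/def2-SVP in the gas phase, in electronic energy, between the minima at the two ends of the path.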